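Let us write the step on the board and begin with the bonds that have to be made and broken: `CC(=O)c1ccc[c:9](=[O:8])[nH:7]1.[OH2:6]>>CC(=O)c1ccc[c:9]([OH:8])[n:7]1.[OH2:6]`. H7-N7 breaks and H7-O6 forms. O6-H6 breaks and O8-H6 forms. C9-O8 drops to a single bond. The oxygen O6 comes in carrying H6 and goes out carrying H7, while N7 gives up its hydrogen and O8 takes one on. As drawn, from left to right, this step is a tautomerisation by a 1,3-proton shift over one relay molecule.

Now let us look at the one saddle point on this path and ask what we mean when we say "the barrier". What do we count it from? Which kind of energy do we quote? What happens to the number when we change the kind of energy, and what happens when we keep the geometries and change the level? We fix the convention before we write anything down. The level is ωB97M-V/def2-TZVP//B3LYP-D3(BJ)/ma-def2-SVP (with p functions on hydrogen) in a conductor-like polarizable continuum model of water and the energies are given in electronic energy, unless something else is named; a barrier is counted from the separated molecules; the geometries were optimised in that medium too.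

Our starting entry on the board is a 12.0 kcal/mol barrier at ωB97M-V/def2-TZVP//B3LYP-D3(BJ)/ma-def2-SVP (with p functions on hydrogen) in a conductor-like polarizable continuum model of water, in electronic energy, above the separated molecules. What happens once the structures vibrate? Zero-point energy is the vibrational energy that a molecule keeps even in its lowest quantum state. With this term included, we write a 9.4 kcal/mol barrier at ωB97M-V/def2-TZVP//B3LYP-D3(BJ)/ma-def2-SVP (with p functions on hydrogen) in a conductor-like polarizable continuum model of water, in electronic energy with zero-point energy, above the separated molecules. The next column is enthalpy, and there we write an 8.0 kcal/mol barrier at ωB97M-V/def2-TZVP//B3LYP-D3(BJ)/ma-def2-SVP (with p functions on hydrogen) in a conductor-like polarizable continuum model of water, in enthalpy, above the separated molecules. For free energy, the entry is a 19.1 kcal/mol barrier at ωB97M-V/def2-TZVP//B3LYP-D3(BJ)/ma-def2-SVP (with p functions on hydrogen) in a conductor-like polarizable continuum model of water, in free energy (harmonic, 1 atm), above the separated molecules. What does the treatment of the low modes do to this entry? With the low modes after Grimme, the board carries a 19.4 kcal/mol barrier at ωB97M-V/def2-TZVP//B3LYP-D3(BJ)/ma-def2-SVP (with p functions on hydrogen) in a conductor-like polarizable continuum model of water, in free energy (low modes after Grimme, 1 atm), above the separated molecules. The standard state is the remaining thing to vary in this column. The harmonic entry now reads as a 17.2 kcal/mol barrier at ωB97M-V/def2-TZVP//B3LYP-D3(BJ)/ma-def2-SVP (with p functions on hydrogen) in a conductor-like polarizable continuum model of water, in free energy (harmonic, 1 M), above the separated molecules. Beside it, with the low modes after Grimme, we write a 17.5 kcal/mol barrier at ωB97M-V/def2-TZVP//B3LYP-D3(BJ)/ma-def2-SVP (with p functions on hydrogen) in a conductor-like polarizable continuum model of water, in free energy (low modes after Grimme, 1 M), above the separated molecules.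

Back to electronic energy for the next question: what do other levels make of the same structures? The barrier in electronic energy above the separated molecules in a conductor-like polarizable continuum model of water, always with the saddle point and the minima on both sides as optimised at B3LYP-D3(BJ)/ma-def2-SVP (with p functions on hydrogen), comes to 11.2 kcal/mol at B3LYP-D3(BJ)/ma-def2-SVP (with p functions on hydrogen), 9.4 kcal/mol at PBE0-D3(BJ)/def2-TZVP, 13.9 kcal/mol at ωB97X-D/def2-TZVP and 12.0 kcal/mol at ωB97M-V/def2-TZVP.

Where does the step lead? We close on the two ends of the path. The step has a reaction energy of 0.7 kcal/mol at ωB97M-V/def2-TZVP//B3LYP-D3(BJ)/ma-def2-SVP (with p functions on hydrogen) in a conductor-like polarizable continuum model of water, in electronic energy, between the minima at the two ends of the path. The same path has a reaction energy of 2.6 kcal/mol at B3LYP-D3(BJ)/ma-def2-SVP (with p functions on hydrogen) in a conductor-like polarizable continuum model of water, in electronic energy, between the minima at the two ends of the path.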